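The step as drawn is `c1(ccc(OC2CCN(C)CC2)cc1)-c1ccc(c(OC[CH:7]=[CH2:9])[c:4]1)NC(=O)c1ccc(c(-c2cc(OC)ccc2)c1)OC>>c12[c:4]([CH2:9][CH:7]CO1)c(ccc2NC(c1cc(-c2cccc(c2)OC)c(OC)cc1)=O)-c1ccc(OC2CCN(C)CC2)cc1`. C4 is the ring carbon that lacks its hydrogen, and it is the radical centre. On one side of C4 sits a carbon bearing a second aryl ring, itself linked through an ether oxygen to a piperidine ring. On the other side sits the carbon bearing the allyl ether oxygen. From that oxygen the chain runs through a methylene group to C7, which is double-bonded to the terminal C9. The amide nitrogen stands on the ring carbon beyond the oxygen-bearing carbon, and its acyl part is a biaryl with two methoxy groups. In kind, the step is a six-membered ring closure by an aryl radical onto an allyl group. C9-C4 is the one bond that forms, and C9-C7 turns into a single bond. In the product the radical centre sits on C7.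

How close do C9 and C4 stand at the saddle point? And how much of the double bond has gone from C9-C7 there? For the alkene, the calculation gives C9-C7 of length 1.32 Å at the path's start. The forming bond appears with C9-C4 of length 2.30 Å at the saddle, beside C9-C7 at 1.35 Å in the transition structure. The finished ring has C9-C4 at 1.51 Å at the path's product end and C9-C7 at 1.48 Å at the product end of the path.

How high is the climb, and where does the step land? For the energies, the zero is the reactant-side minimum, in gas-phase electronic energy. The neural network potential OrbMol v2 supplied both energies and geometries. The ring closure needs a barrier of 7.2 kcal/mol. The step comes out with a reaction energy of -37.3 kcal/mol between the path's two minima. The path began from one starting conformer. The potential imitates ωB97M-V/def2-TZVPD.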